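The question is which bonds change in the step `C=[C:1](/[N:4]=[N:3]/N)[C:9](C)=O>>C=[C:1]=[N:4][N:3](N)[C:9](C)=O` and what barrier that step carries in two kinds of calculation. In the reactant of this step, C1 is an alkene carbon that carries three groups: a terminal methylene group through its double bond, the acetyl group through C9, and a chain of three nitrogen atoms through N4. What is called its class here: steps of two public data sets, computed anew, whose bonds form, break and change in order between the same elements and in the same pattern as this one's. C9 is the carbonyl carbon of the acetyl group, and its oxygen and a methyl group stand beside the bond to C1. N4 stands in a double bond to N3, and N3 bears a terminal amino group. None of the four reacting atoms carries a hydrogen, and neither structure has a formal charge. Both sides hold the same atoms, so reactant and product are isomers, and the acetyl group is the unit that changes its place, from C1 to N3. The C9-C1 bond breaks and the C9-N3 bond forms, while the oxygen and the methyl group on C9 stay as drawn. Along the chain between those two ends, the C1-N4 bond rises to a double bond and the N4-N3 bond drops to a single bond. At the saddle point the reacting atoms C1, N4, N3 and C9 form a ring of four atoms. New in the product `C=[C:1]=[N:4][N:3](N)[C:9](C)=O` are a run of two double bonds from the methylene carbon through C1 to N4, and an N3 that now bears the acetyl group and the amino group along with its single bond to N4. On geometries from B3LYP-D3(BJ)/def2-SVP throughout: electronic energies in the gas phase, with barriers from the minimum at the reactant end of the path. This step's barrier is 70.7 kcal/mol at M06-2X/def2-TZVP and 70.2 kcal/mol at ωB97M-V/def2-TZVP: it moves by -0.5 kcal/mol. For that change the class's median is -0.2 kcal/mol over 30 steps computed alike; eight of ten lie between -0.7 kcal/mol and +0.5 kcal/mol; this step lies inside that span. A small median move, -0.2 kcal/mol: what counts on a next step of this class computed alike is the allowance, 0.7 kcal/mol around the barrier at M06-2X/def2-TZVP with the median added: it held in eight of ten or more of these steps. For this step the sum is 70.5 kcal/mol and the barrier at ωB97M-V/def2-TZVP 70.2 kcal/mol: 0.3 kcal/mol apart, within the allowance; without the median added the miss is 0.5 kcal/mol; this step is one of the 30 steps counted.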